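`c1cc([C:2](/[CH:7]=[CH:8]\[CH:1]=[CH2:5])=[CH2:4])ccn1`

A pyridine ring sits on C2, one of the six chain carbons that react in `c1cc([C:2](/[CH:7]=[CH:8]\[CH:1]=[CH2:5])=[CH2:4])ccn1>>c1cc([C:2]2=[CH:7][CH:8]=[CH:1][CH2:5][CH2:4]2)ccn1`. As drawn, from left to right, this step is a 6 pi electrocyclic ring closure. The pyridine ring is attached to C2 through its ring carbon opposite the ring nitrogen, and the nitrogen stands outside the chain. The reactant is an open chain of six carbons with three alternating double bonds: C2-C4, C8-C7 and C5-C1. Single bonds link C7 to C2 and C1 to C8. The two chain ends, C4 and C5, are unsubstituted methylene groups, each with two hydrogens. C7, C8 and C1 each bear one hydrogen. C2 bears no hydrogen: its three bonds within the drawing go to C4, C7 and the pyridine ring. The central double bond, C8-C7, is drawn cis, with C2 and C1 on the same side of it. No atom carries a formal charge. The product is a cyclohexadiene, a six-membered carbon ring with the pyridine ring as its one substituent. The new bond is C5-C4, between the two former chain ends. C2-C4, C8-C7 and C5-C1 each drop to a single bond, while C7-C2 and C1-C8 each rise to a double bond. C4 and C5 now stand as neighbouring ring methylene groups, and C2 now bears the pyridine ring on a ring double bond. No bond to hydrogen changes, and no bond of the pyridine ring is among those that change. Counted from the reactant at its lowest located minimum: electronic energies, gas phase, geometries from B3LYP-D3(BJ)/def2-SVP throughout. Between B3LYP/def2-SVP and B3LYP-D3(BJ)/def2-SVP this step's barrier moves by -0.5 kcal/mol: from 24.4 kcal/mol to 23.9 kcal/mol. Eight of ten of the 171 steps of its class computed alike show a move between -3.3 kcal/mol and -1.0 kcal/mol, with a median of -1.5 kcal/mol: this step lies over the upper end of that span. The barrier at B3LYP/def2-SVP with the class's median added came within 1.8 kcal/mol of the barrier at B3LYP-D3(BJ)/def2-SVP in eight of ten or more of these steps: allow for as much on a next step of the class. Tried on this step: 22.9 kcal/mol expected, 23.9 kcal/mol found at B3LYP-D3(BJ)/def2-SVP: off by 1.0 kcal/mol, inside the allowance.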